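`C[C:6](C)=[N+:3]=[N-:8].C[C:7]#[C:9]c1ncco1`

Let us start with what sits where on the board. C6 is the carbon end of the diazo unit and carries two methyl groups, N3 stands in the middle, and N8 is the terminal nitrogen. On the alkyne, C7 carries a methyl group and C9 carries the oxazole ring. As drawn, the step is `C[C:6](C)=[N+:3]=[N-:8].C[C:7]#[C:9]c1ncco1>>C[C:6]1(C)[N:3]=[N:8][C:7](C)=[C:9]1c1ncco1`.

As drawn, from left to right, this step is a 1,3-dipolar cycloaddition of a diazo compound to an alkyne.

Reading the two sides against each other, we see C6-C9 form and N8-C7 form, and these new bonds close a ring of five atoms: C6, N3, N8, C7 and C9. C6-N3 drops to a single bond, and C9-C7 drops to a double bond.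

What should this cost? The forecaster expected the oxazole ring to activate the alkyne at C9. It thought that the two methyl groups would raise the barrier somewhat, since C6 would become a quaternary centre next to C9. The forecaster expected a strongly exothermic step, since two sigma bonds would replace two pi bonds.

For the numbers on the board, energies are given in electronic energy at ωB97M-V/def2-TZVP//B3LYP-D3(BJ)/def2-SVP in the gas phase and a barrier is counted from the complex of the two partners, unless something else is named. How high is the climb? The calculation arrives at a barrier of 14.0 kcal/mol at ωB97M-V/def2-TZVP//B3LYP-D3(BJ)/def2-SVP in the gas phase, in electronic energy, above the complex of the two partners. The blind forecast of 15.0 kcal/mol for the barrier in electronic energy above the complex of the two partners at ωB97M-V/def2-TZVP//B3LYP-D3(BJ)/def2-SVP in the gas phase turned out 1.0 kcal/mol too high, which counts as a hit.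

Now we walk through the kinds of energy, beginning from that bare electronic number. Zero-point energy is the vibrational energy that a molecule keeps even in its lowest state. Including it, we reach a barrier of 14.3 kcal/mol at ωB97M-V/def2-TZVP//B3LYP-D3(BJ)/def2-SVP in the gas phase, in electronic energy with zero-point energy, above the complex of the two partners. Going from electronic energy to electronic energy with zero-point energy at B3LYP-D3(BJ)/def2-SVP in the gas phase moves the barrier, counted from the complex of the two partners, by 0.3 kcal/mol: the two values count as about the same. Enthalpy brings us to a barrier of 13.1 kcal/mol at ωB97M-V/def2-TZVP//B3LYP-D3(BJ)/def2-SVP in the gas phase, in enthalpy, above the complex of the two partners. Going from electronic energy to enthalpy at B3LYP-D3(BJ)/def2-SVP in the gas phase moves the barrier, counted from the complex of the two partners, by 0.9 kcal/mol: the two values count as about the same.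

Free energy is the next column on the board, and there we write a barrier of 18.7 kcal/mol at ωB97M-V/def2-TZVP//B3LYP-D3(BJ)/def2-SVP in the gas phase, in free energy (harmonic, 1 atm), above the complex of the two partners. Going from electronic energy to free energy (harmonic, 1 atm) at B3LYP-D3(BJ)/def2-SVP in the gas phase raises the barrier, counted from the complex of the two partners, by 4.7 kcal/mol. Changing the standard state gives a barrier of 18.7 kcal/mol at ωB97M-V/def2-TZVP//B3LYP-D3(BJ)/def2-SVP in the gas phase, in free energy (harmonic, 1 M), above the complex of the two partners. Now we change the treatment of the low modes, and we write a barrier of 16.7 kcal/mol at ωB97M-V/def2-TZVP//B3LYP-D3(BJ)/def2-SVP in the gas phase, in free energy (low modes after Grimme, 1 atm), above the complex of the two partners. Going from electronic energy to free energy (low modes after Grimme, 1 atm) at B3LYP-D3(BJ)/def2-SVP in the gas phase raises the barrier, counted from the complex of the two partners, by 2.7 kcal/mol. With the standard state changed once again, we arrive at a barrier of 16.7 kcal/mol at ωB97M-V/def2-TZVP//B3LYP-D3(BJ)/def2-SVP in the gas phase, in free energy (low modes after Grimme, 1 M), above the complex of the two partners.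

Next we keep the structures and change the method. Level after level on the same structures (the saddle point and the minima on both sides, from B3LYP-D3(BJ)/def2-SVP), the barrier in electronic energy above the complex of the two partners in the gas phase reads 13.3 kcal/mol at B3LYP-D3(BJ)/def2-SVP, 14.0 kcal/mol at B3LYP-D3(BJ)/def2-TZVP, 13.0 kcal/mol at PBE0-D3(BJ)/def2-TZVP, 15.7 kcal/mol at ωB97X-D/def2-SVP and 14.0 kcal/mol at ωB97M-V/def2-TZVP. Let us take these one at a time against the method of the geometry. To begin with, in electronic energy in the gas phase, the change from B3LYP-D3(BJ)/def2-SVP to B3LYP-D3(BJ)/def2-TZVP//B3LYP-D3(BJ)/def2-SVP moves the barrier, counted from the complex of the two partners, by 0.7 kcal/mol: the two values count as about the same. Next on the board, in electronic energy in the gas phase, the change from B3LYP-D3(BJ)/def2-SVP to PBE0-D3(BJ)/def2-TZVP//B3LYP-D3(BJ)/def2-SVP moves the barrier, counted from the complex of the two partners, by 0.3 kcal/mol: the two values count as about the same. For the remaining comparison, in electronic energy in the gas phase, the change from B3LYP-D3(BJ)/def2-SVP to ωB97X-D/def2-SVP//B3LYP-D3(BJ)/def2-SVP raises the barrier, counted from the complex of the two partners, by 2.4 kcal/mol.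

Where does the step lead? The step delivers a reaction energy of -53.2 kcal/mol at B3LYP-D3(BJ)/def2-SVP in the gas phase, in electronic energy, between the minima at the two ends of the path. We also have a reaction energy of -59.5 kcal/mol at ωB97M-V/def2-TZVP//B3LYP-D3(BJ)/def2-SVP in the gas phase, in electronic energy, between the minima at the two ends of the path. The blind forecast of -40.0 kcal/mol for the reaction energy in electronic energy between the minima at the two ends of the path at ωB97M-V/def2-TZVP//B3LYP-D3(BJ)/def2-SVP in the gas phase turned out 19.5 kcal/mol too high.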